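On the board we have `C/[CH:9]=[CH:5]/[CH2:8][B:3]1OCCO1>>C[C@@H:9]([CH:5]=[CH2:8])[B:3]1OCCO1`. On the left, B3 sits on the methylene carbon C8 and carries two ring oxygens. C8 is joined to C5, C5 is double-bonded to C9, and C9 bears a methyl group. On the right, B3 sits on C9, next to that same methyl group, and C5 and C8 now make the terminal vinyl end. So B3-C9 forms and B3-C8 breaks, and we draw C8-C5 rising to a double bond and C5-C9 dropping to a single bond.

As drawn, from left to right, this step is a 1,3-borotropic shift of an allylboron compound.

Let us go through what one would expect from these drawings alone. The forecaster pictured boron bridging C8 and C9 in one transition state. The forecaster reasoned that the empty orbital on boron would accept density from the allyl pi system. It reasoned that the two ring oxygens would feed lone-pair density into that same orbital. It argued that this should raise the barrier. One would expect the product to pay for trading the internal double bond for a terminal vinyl group. The forecaster reasoned that the boron-carbon bond to the methyl-bearing carbon would be a little weaker than the one to the methylene carbon. It concluded that the product should lie uphill of the reactant.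

At this stage we need a convention for the climb: barriers are counted from the reactant at its lowest located minimum; unless something else is named they are given in electronic energy, in the gas phase, at ωB97M-V/def2-TZVP//B3LYP-D3(BJ)/def2-SVP. For this saddle point the calculation has a barrier in electronic energy above the reactant at its lowest located minimum at ωB97M-V/def2-TZVP//B3LYP-D3(BJ)/def2-SVP in the gas phase that comes to 41.3 kcal/mol. Concerning the height of the climb, the blind forecast of 30.0 kcal/mol for the barrier in electronic energy above the reactant at its lowest located minimum at ωB97M-V/def2-TZVP//B3LYP-D3(BJ)/def2-SVP in the gas phase came out 11.3 kcal/mol too low.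

Now we leave the geometries alone and change only the method behind the energies. Side by side, with the saddle point and the minima on both sides kept as optimised at B3LYP-D3(BJ)/def2-SVP, the barrier in electronic energy above the reactant at its lowest located minimum in the gas phase comes to 42.6 kcal/mol at B3LYP-D3(BJ)/def2-SVP, 43.7 kcal/mol at B3LYP-D3(BJ)/6-31G(d), 39.6 kcal/mol at M06-2X/def2-TZVP, 39.3 kcal/mol at PBE0-D3(BJ)/def2-TZVP and 41.3 kcal/mol at ωB97M-V/def2-TZVP. We read each one against the geometry's own method. Going from B3LYP-D3(BJ)/def2-SVP to B3LYP-D3(BJ)/6-31G(d)//B3LYP-D3(BJ)/def2-SVP, in electronic energy in the gas phase, raises the barrier, counted from the reactant at its lowest located minimum, by 1.2 kcal/mol. On the same footing, going from B3LYP-D3(BJ)/def2-SVP to M06-2X/def2-TZVP//B3LYP-D3(BJ)/def2-SVP, in electronic energy in the gas phase, lowers the barrier, counted from the reactant at its lowest located minimum, by 3.0 kcal/mol. Next on the board, going from B3LYP-D3(BJ)/def2-SVP to PBE0-D3(BJ)/def2-TZVP//B3LYP-D3(BJ)/def2-SVP, in electronic energy in the gas phase, lowers the barrier, counted from the reactant at its lowest located minimum, by 3.3 kcal/mol.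

Where does the step lead? The path ends with a reaction energy of 3.1 kcal/mol in electronic energy between the minima at the two ends of the path at ωB97M-V/def2-TZVP//B3LYP-D3(BJ)/def2-SVP in the gas phase. The same two minima carry a reaction energy of 3.5 kcal/mol in electronic energy between the minima at the two ends of the path at B3LYP-D3(BJ)/def2-SVP in the gas phase. The separate molecules show a reaction energy of 3.1 kcal/mol in electronic energy between the separate, relaxed molecules of the two sides at ωB97M-V/def2-TZVP//B3LYP-D3(BJ)/def2-SVP in the gas phase. The blind forecast of 3.0 kcal/mol for the reaction energy in electronic energy between the separate, relaxed molecules of the two sides at ωB97M-V/def2-TZVP//B3LYP-D3(BJ)/def2-SVP in the gas phase came out 0.1 kcal/mol too low, which counts as a hit.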